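How high is the barrier for this step? Begin with the drawing, and find the atoms that take part.

Here is the step: `[Rh+2:4]<-1<-2<-3<-4(<-[cH-]5[cH]4[cH]3[cH]2[cH]51)(<-[n:2]1c(-c2[cH:5]cccc2)nnc(c1C)-c1ccccc1)[O:1]C(C)=[O:6]>>[Rh+2:4]<-1<-2<-3<-45(<-[cH]6[cH]1[cH]4[cH-]2[cH]63)(<-[O:1]=C([OH:6])C)<-[n:2]1c(-c2[c:5]5cccc2)nnc(-c2ccccc2)c1C`

As drawn, the step is a metalation of an aromatic carbon by rhodium, with the proton passed to a bound carboxylate.

In the drawing Rh4-C5 and H5-O6 form while C5-H5 breaks.

Both energies and geometries stem from OrbMol v2, which is a neural network potential.

An arrow in the drawing marks a ligand atom that lends electrons to the metal, and arrows from neighbouring carbons stand for one side-on hold. The ligands of Rh4 at the start include cyclopentadienyl and acetate, and N2 of the triazine ring sits on the metal as well. That ring carries an aryl group on the carbon beside N2, a methyl group on the other carbon beside N2, and a phenyl group next to the methyl. The aryl ring holds C5, with H5 on it. The acetate reaches the metal through O1, and its other oxygen, O6, stands free. At the end, C5 and N2 belong to one chelate ring with the metal, and O1 stays on the metal as the carbonyl oxygen of acetic acid. At the start C5 is within reach of Rh4, a contact that is not drawn. The system holds one positive charge, and the counterion was left out. Opening the carboxylate chelate comes before this step and is not in the barrier.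

The earlier and later steps of the cycle were not calculated.

Seeing the kind of step, the drawing and a short note on the start, and no number, the forecaster judged the start well prepared: N2 anchored the aryl ring, O6 hung free and basic, and the costly work of opening the acetate and turning the ring was already paid for. What remained, it reasoned, was a short proton shuttle, with the metal easing the carbanion character growing at C5 as O6 pulled on H5, and it settled on a small barrier, helped by an electron-poor rhodium under a bare ring and by the cationic charge. It took the methyl and phenyl groups on the triazine as too remote to count for much. For the product it weighed a strong metal-aryl bond in a chelate and a new oxygen-hydrogen bond against acetic acid, a weaker donor than acetate, and called the step modestly downhill. At the saddle point it pictured the metal-carbon bond as nearly formed, C5 having begun near the metal, and the carbon-hydrogen bond as clearly stretched, with the proton still nearer carbon or about midway to O6.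

Now to the calculation, energies first.

OrbMol v2 approximates ωB97M-V/def2-TZVPD; a small network trained at this level on similar steps corrected the electronic energies.

Electronic energies include no zero-point energy, and a hydrogen moves in this step.

Barriers start from the first minimum, as gas-phase electronic energy.

To your question, the calculation places a saddle point 4.6 kcal/mol above the start.

The barrier belongs to one initial conformer.

The guess for the barrier, 8.0 kcal/mol, ended up 3.4 kcal/mol too high. The second minimum sits 16.3 kcal/mol below the first. The same profile gives a barrier that comes to 20.9 kcal/mol for the way back. For the end minus the start the guess was -4.0 kcal/mol, 12.3 kcal/mol too high.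

Turn next to the bonds, beginning with the one forming to the metal. In the reactant form Rh4-C5 is 2.47 Å, at the transition state 2.20 Å, in the product form 2.02 Å. On Rh4-C5 at the saddle the forecaster named 2.18 Å, which is 0.02 Å too short. The moving hydrogen comes after that. In the reactant form C5-H5 is 1.09 Å, at the saddle point 1.26 Å. On C5-H5 in the transition state the forecaster said 1.33 Å, which is 0.07 Å too long. At the saddle point H5-O6 is 1.42 Å, in the product form 0.98 Å. The angle C5-H5-O6 is 166° at the transition state. The remaining contacts complete the picture. Rh4-O1 stands at 2.06 Å at the saddle, against 2.02 Å in the reactant form and 2.14 Å in the product form, and Rh4-N2 keeps the value 2.11 Å from start to end. The angle O1-Rh4-C5 is 101° in the transition structure. At the saddle point the angle N2-Rh4-C5 is 78°, in the product form 80°.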